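In `c1ccc([N-:7][N+:2]#[CH:6])cc1.CC[C:3](C)=[CH2:1]>>CC[C@@:3]1(C)[N:7](c2ccccc2)[N:2]=[CH:6][CH2:1]1`, a phenyl ring sits on N7, the atom with the formal negative charge, and N7 is joined to N2, which carries the formal positive charge. N2 is triply bonded to C6, and C6 bears one hydrogen. On the alkene, C3 bears a methyl group and an ethyl group, while C1 is a methylene end. The new bonds are C6-C1 and N7-C3, and C1-C3, drawn double, drops to a single bond, while N2-C6, drawn triple, drops to a double bond. The step drawn here, read from left to right, is a 1,3-dipolar cycloaddition of a nitrile imine to an alkene. At the saddle point the reacting atoms form a ring of five atoms.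

That saddle point and the minima on both sides were optimised at B3LYP-D3(BJ)/def2-SVP; every other level is a single point on those structures. How high is the barrier at the level of the geometry? What does each further level give for this saddle point, and how far does each lie from the value at the geometry's own level? For the energies, what follows is electronic energy at B3LYP-D3(BJ)/def2-SVP in the gas phase, with each barrier counted from the separated molecules, wherever nothing else is named.

The level of the geometry itself assigns the step a barrier of 2.4 kcal/mol above the separated molecules, in electronic energy at B3LYP-D3(BJ)/def2-SVP in the gas phase. A first single point on these structures assigns it a barrier of 9.2 kcal/mol above the separated molecules, in electronic energy at B3LYP/6-31G(d)//B3LYP-D3(BJ)/def2-SVP in the gas phase. A second functional on that basis set delivers a barrier of 4.7 kcal/mol above the separated molecules, in electronic energy at M06-2X/6-31G(d)//B3LYP-D3(BJ)/def2-SVP in the gas phase. That second functional on a different basis set delivers a barrier of 8.4 kcal/mol above the separated molecules, in electronic energy at M06-2X/def2-TZVP//B3LYP-D3(BJ)/def2-SVP in the gas phase. A third functional on this last basis set delivers a barrier of 4.5 kcal/mol above the separated molecules, in electronic energy at PBE0-D3(BJ)/def2-TZVP//B3LYP-D3(BJ)/def2-SVP in the gas phase.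

Now the reaction energies. For the passage from the two molecules to the ring product, the level of the geometry yields a -62.5 kcal/mol reaction energy between the separate, relaxed molecules of the two sides, in electronic energy at B3LYP-D3(BJ)/def2-SVP in the gas phase. The first single point yields a -53.0 kcal/mol reaction energy between the separate, relaxed molecules of the two sides, in electronic energy at B3LYP/6-31G(d)//B3LYP-D3(BJ)/def2-SVP in the gas phase. The second functional on that basis set yields a -70.4 kcal/mol reaction energy between the separate, relaxed molecules of the two sides, in electronic energy at M06-2X/6-31G(d)//B3LYP-D3(BJ)/def2-SVP in the gas phase. On the other basis set, this second functional yields a -63.0 kcal/mol reaction energy between the separate, relaxed molecules of the two sides, in electronic energy at M06-2X/def2-TZVP//B3LYP-D3(BJ)/def2-SVP in the gas phase. The third functional yields a -65.7 kcal/mol reaction energy between the separate, relaxed molecules of the two sides, in electronic energy at PBE0-D3(BJ)/def2-TZVP//B3LYP-D3(BJ)/def2-SVP in the gas phase.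

Each single point can now be placed beside the barrier at the geometry's own level. For the first single point, set against B3LYP-D3(BJ)/def2-SVP, B3LYP/6-31G(d)//B3LYP-D3(BJ)/def2-SVP raises the barrier, counted from the separated molecules, by 6.8 kcal/mol; both barriers are in electronic energy in the gas phase. For the second functional on that basis set, set against B3LYP-D3(BJ)/def2-SVP, M06-2X/6-31G(d)//B3LYP-D3(BJ)/def2-SVP raises the barrier, counted from the separated molecules, by 2.3 kcal/mol; both barriers are in electronic energy in the gas phase. For this second functional on the other basis set, set against B3LYP-D3(BJ)/def2-SVP, M06-2X/def2-TZVP//B3LYP-D3(BJ)/def2-SVP raises the barrier, counted from the separated molecules, by 6.0 kcal/mol; both barriers are in electronic energy in the gas phase. For the third functional, set against B3LYP-D3(BJ)/def2-SVP, PBE0-D3(BJ)/def2-TZVP//B3LYP-D3(BJ)/def2-SVP raises the barrier, counted from the separated molecules, by 2.1 kcal/mol; both barriers are in electronic energy in the gas phase.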